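Bonds to make and break, read off `CC(C)/[CH:7]=[S+:8]/[O-:5].C[CH:9]=[CH2:6]>>CC(C)[C@@H:7]1[S:8][O:5][CH2:6][C@@H:9]1C`: C7-C9 and O5-C6 form, and nothing breaks outright. As drawn, from left to right, this step is a 1,3-dipolar cycloaddition of a sulfine (a thiocarbonyl oxide) to an alkene.

The sulfine `CC(C)/[CH:7]=[S+:8]/[O-:5]` is the three-atom partner, with C7, S8 and O5 in a row. C7 carries an isopropyl group and one hydrogen and is drawn double-bonded to S8. S8 carries a formal positive charge, and O5, bonded to S8 alone, carries a formal negative charge. The slashes in the drawing put the isopropyl group and O5 on opposite sides of the C7-S8 double bond.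

Propene `C[CH:9]=[CH2:6]` is the two-atom partner. C9 is the inner alkene carbon, with a methyl group and one hydrogen; C6 is the methylene end, with two hydrogens.

Now which end meets which. The carbon end of the sulfine, C7, bonds to the methyl-bearing C9, and the oxygen end, O5, bonds to the methylene end C6. C7-S8 drops to a single bond, and C9-C6 drops to a single bond too. S8-O5 is drawn as a single bond on each side of the arrow.

The product `CC(C)[C@@H:7]1[S:8][O:5][CH2:6][C@@H:9]1C` is new in its five-membered ring of C7, S8, O5, C6 and C9, closed by the two new bonds, with sulfur and oxygen as ring neighbours. The formal charges on S8 and O5 are gone. C7 keeps its isopropyl group and C9 its methyl group, and these two neighbouring ring carbons are stereocentres, each drawn with a defined configuration.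

Geometries from B3LYP-D3(BJ)/def2-SVP; on them electronic energies in the gas phase, barriers from the separated molecules. +11.1 kcal/mol: by so much this step's barrier moves from B3LYP-D3(BJ)/def2-SVP, 11.3 kcal/mol, to ωB97M-V/def2-TZVP, 22.4 kcal/mol. Among the 423 steps of its class computed alike the median move is +11.7 kcal/mol; between +10.7 kcal/mol and +12.6 kcal/mol lie eight of ten: this step lies inside that span. A next step of this class computed alike: its barrier at B3LYP-D3(BJ)/def2-SVP plus the class's median, give or take 1.0 kcal/mol, is what to expect at ωB97M-V/def2-TZVP: it held in eight of ten or more of these steps. This step's own sum, 23.0 kcal/mol, misses its barrier at ωB97M-V/def2-TZVP by 0.6 kcal/mol: within the allowance.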